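Here is the drawing, and you start with the groups on its reacting atoms: `COC(=O)[CH-:3][S@+:8](C)[CH2:4][C:5](Br)=[CH2:1]>>COC(=O)[C@@H:3]([CH2:1][C:5](Br)=[CH2:4])[S:8]C`. The step drawn here, read from left to right, is a [2,3]-sigmatropic rearrangement of an allylic sulfonium or ammonium ylide. What sits at C3 in the ylide on the left? A hydrogen and the methyl ester group, with a formal negative charge on the carbon itself, and its neighbour S8 carries the formal positive charge. And S8? It holds three carbons: C3, a methyl group and the methylene C4. C4 is joined to C5, which bears the bromine and a double bond to the terminal methylene C1. Now read the right-hand side. What is the product? A neutral sulfide: S8 holds two carbons, C3 and its methyl group, and both formal charges are gone. C3 bears a hydrogen, the ester group, S8 and C1. Which bonds differ? C1-C3 is the new bond, and C4-S8 is lost. C1-C5 drops to a single bond, and C5-C4 rises to a double bond, with C4 as the terminal methylene of the product. On the left the drawing gives S8 a defined configuration, and on the right it gives one to C3. Only the level of the energy changes: the geometries are those of B3LYP-D3(BJ)/def2-SVP; all energies are electronic energies in the gas phase; reaction energies are differences between the reactant and the product, each at its lowest located minimum. For this step the calculation gives a reaction energy of -37.4 kcal/mol at B3LYP-D3(BJ)/def2-SVP and of -31.8 kcal/mol at B3LYP-D3(BJ)/def2-TZVP, a shift of +5.6 kcal/mol. For this class (43 counted steps), the same change of level shifts the reaction energy by +5.6 kcal/mol in the median, by +1.6 kcal/mol to +6.2 kcal/mol in eight of ten; this step, one of those counted, lies inside that span. For a further step of this class, add 5.6 kcal/mol to the value at B3LYP-D3(BJ)/def2-SVP, and the result estimates its reaction energy at B3LYP-D3(BJ)/def2-TZVP, with a margin of 4.0 kcal/mol, as far as that span reaches from the median; it is the shift's spread that the margin measures: how near either level comes to the true value is another matter. Worked on this step, -37.4 kcal/mol plus 5.6 kcal/mol makes -31.8 kcal/mol: the value at B3LYP-D3(BJ)/def2-TZVP, to the tenth.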